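`C1CC1[C:3]([CH:9]=[CH2:6])=[CH2:8].O=C[C:7](Br)=[CH2:4]`

The ring of atoms in which the bonds change has six members: going round it, C3, C8, C7, C4, C6 and C9. Four of them, C8, C3, C9 and C6, belong to the diene `C1CC1[C:3]([CH:9]=[CH2:6])=[CH2:8]`, and two, C4 and C7, belong to the alkene `O=C[C:7](Br)=[CH2:4]`. The diene is an open chain of four carbons with a methylene end on each side: C8 is double-bonded to C3, C6 is double-bonded to C9, and a single bond joins C3 to C9. C3 bears a cyclopropyl group, which is attached through one carbon of its three-membered ring, and C9 bears one hydrogen. The cyclopropyl group therefore stands on an inner carbon of the diene, next to the reacting end C8. In the alkene, C4 is a methylene end, and C7 bears a bromine atom and a formyl group, so both substituents sit directly on a reacting atom. Two new single bonds form, C6-C4 and C8-C7, and they join the ends of the diene to the two alkene carbons. In the same step C9-C3 rises to a double bond, while C6-C9, C3-C8 and C4-C7 each drop to a single bond. The transition state treated here is the exo one, with the diene s-cis. The product `O=C[C@:7]1(Br)[CH2:8][C:3](C2CC2)=[CH:9][CH2:6][CH2:4]1` is a cyclohexene. Its cyclopropyl group stays on C3, which is now an alkene carbon of the ring, with C9 as its partner. C7 has become a ring carbon that carries no hydrogen: it holds the bromine atom and the formyl group, and it is a stereocentre, drawn with one configuration. The methylene C8 lies between C3 and C7, so one ring atom separates the carbon with the cyclopropyl group from the carbon with the bromine atom. The methylenes C6 and C4 complete the ring on the other side. The three-membered ring and the formyl group pass into the product unchanged.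

For this reaction's class there is a card, counted over 39 reactions that we computed ourselves; as drawn, each is a Diels-Alder reaction, and each has a path that joins its two ends; all of them are computed here along the path that puts the dienophile's carbonyl, cyano or nitro group exo (away from the diene's inner carbons) and places the carbon that bears it 1,3 to the diene's substituted carbon on the new ring, and pair a 2-substituted open-chain diene with a 1,1-disubstituted alkene. At ωB97M-V/def2-TZVP//B3LYP-D3(BJ)/def2-SVP in the gas phase, all energies are electronic; a barrier counts from the separated molecules. Eight of ten barriers of the card lie between 15.8 kcal/mol and 18.5 kcal/mol; the median is 17.6 kcal/mol. Tried on its own members, each left out in turn, the median of the others misses the calculated barrier by 1.0 kcal/mol on the mean; 90% of these estimates lie within two kcal/mol. Left out in its turn, this reaction is given 17.6 kcal/mol. The calculation gives a barrier of 16.0 kcal/mol. This barrier lies inside the span in which eight of ten of the card's barriers lie. At 1.6 kcal/mol too high, the estimate's miss is larger than the card's mean error of 1.0 kcal/mol. At the saddle point, for C6-C4 eight of ten of the card's reactions have 1.99 Å to 2.11 Å, the card estimates 2.05 Å, and the calculation gives 2.04 Å; for C8-C7 eight of ten of the card's reactions have 2.45 Å to 2.64 Å, the card estimates 2.53 Å, and the calculation gives 2.63 Å. The saddle point is early, judged by how far the bond changes have come.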